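`N[C@@H:4]([CH:6]=O)[CH2:8]O`

An amino group and one hydrogen sit on C4, a formyl group joins C4 through its carbon C6, and the neighbouring C8 bears a hydroxyl group and two hydrogens, one of them H8. The reactant is an open chain of three carbons, C6, C4 and C8, and C4 is its stereocentre. The reaction as drawn is `N[C@@H:4]([CH:6]=O)[CH2:8]O>>N/[CH:4]=[CH:8]/O.O=[CH2:6]`.

A class here gathers steps in which the same bonds change; in this step a carbon-hydrogen bond forms, a carbon-carbon bond breaks, a carbon-hydrogen bond breaks and a carbon-carbon single bond becomes a double bond; its fellow members are steps that start from one molecule, from two public data sets, recomputed here. For the class it counts which bonds change and which of them share an atom, nothing else in the molecule; no member has more than 10 non-hydrogen atoms.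

How many molecules come out of this one? Two: C4-C6 breaks, and the formyl group leaves the chain.

What becomes of H8? C8-H8 breaks and C6-H8 forms, so H8 passes from C8 to C6 in the same step.

Which atoms make up the ring at the saddle point? C4, C6, H8 and C8 form a ring of four atoms there.

What is new in the products? C4-C8 rises to a double bond, drawn with the amino group on C4 and the hydroxyl group on C8 trans across it, and C4 and C8 now bear one hydrogen each. With H8 as its new hydrogen, C6 is the carbon of formaldehyde.

Electronic energies in the gas phase, barriers from the minimum at the reactant end of the path; both levels on geometries from B3LYP-D3(BJ)/def2-SVP.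

Between B3LYP-D3(BJ)/def2-SVP and ωB97M-V/def2-TZVP this step's barrier moves by +4.2 kcal/mol: from 64.0 kcal/mol to 68.2 kcal/mol. The class's own record, 309 steps computed alike: a median move of +2.7 kcal/mol, eight of ten from +0.1 kcal/mol to +5.4 kcal/mol: this step lies inside that span. The barrier at ωB97M-V/def2-TZVP of a next step computed alike is estimated by its barrier at B3LYP-D3(BJ)/def2-SVP with the class's median added, give or take 2.7 kcal/mol: eight of ten or more of the counted steps lay inside. Taken as it is, this step's barrier at B3LYP-D3(BJ)/def2-SVP misses the one at ωB97M-V/def2-TZVP by 4.2 kcal/mol; the class's median added gives a sum of 66.7 kcal/mol, 1.5 kcal/mol away: within the allowance. This step belongs to the 309 steps counted.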